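`C=[C:1]1NC(=O)[CH:9]1/[N:5]=[N:4]/C`

The bond N4-C1 has to be made and the bond C1-C9 has to be broken in `C=[C:1]1NC(=O)[CH:9]1/[N:5]=[N:4]/C>>C=[C:1]1NC(=O)[CH:9]=[N:5][N:4]1C`. Its class: steps of two public data sets, computed anew, in which bonds between the same elements form, break and change their order in the same pattern.

The reactant is a four-membered cyclic amide. Its ring holds C1, C9, a carbonyl carbon and a nitrogen that bears hydrogen. C1 stands between that nitrogen and C9, and it carries an exocyclic methylene group through a carbon-carbon double bond. C9 stands between C1 and the carbonyl carbon, and it bears one hydrogen and an azo group. In that azo group, N5 is the nitrogen attached to C9 and N4 is the terminal nitrogen, which carries a methyl group. N5 and N4 are joined by a double bond. As drawn, C1 and N4 are three bonds apart along the chain C1, C9, N5, N4.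

Alongside the two changes named at the outset, C9-N5 rises to a double bond and N4-N5 drops to a single bond, all in the same step. At the saddle point, the reacting atoms C1, C9, N5 and N4 form a ring of four atoms. The carbonyl group, the nitrogen that bears hydrogen, the methylene group and the methyl group have no bond on the list of those that change.

The product has a new six-membered ring, made up of C1, N4, N5, C9, the carbonyl carbon and the nitrogen that bears hydrogen. C1 now bears N4 in place of C9, and N4 now bears C1, N5 and the methyl group.

Electronic energies in the gas phase, barriers from the minimum at the reactant end of the path; both levels on geometries from B3LYP-D3(BJ)/def2-SVP. This step's barrier reads 56.7 kcal/mol at M06-2X/def2-TZVP and 56.7 kcal/mol at ωB97M-V/def2-TZVP, a move by 0.0 kcal/mol. Over 30 steps of the class, computed alike, that change has a median of -0.2 kcal/mol; its middle eight tenths run from -0.7 kcal/mol to +0.5 kcal/mol: this step lies inside that span. The class's median move, -0.2 kcal/mol, is small: what counts on a next step of this class computed alike is the allowance: the barrier at M06-2X/def2-TZVP with the median added came within 0.7 kcal/mol of the barrier at ωB97M-V/def2-TZVP in eight of ten or more of these steps. On this step itself 56.7 kcal/mol with the median added gives 56.5 kcal/mol, 0.2 kcal/mol from the 56.7 kcal/mol at ωB97M-V/def2-TZVP: within that allowance; with nothing added the two barriers lie 0.0 kcal/mol apart; this step is one of the 30 steps counted.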